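Which bonds have to be made and which broken, between which named atoms, can be read from the reaction `C[Si](C)(C)[C:13]1=[CH:6][CH2:4][CH2:8][CH:1]=[CH:11]1.[CH:7]#[CH:5]>>C[Si](C)(C)[c:13]1[cH:6][cH:4][cH:8][cH:1][cH:11]1.[CH2:7]=[CH2:5]`. The step drawn here, read from left to right, is a transfer of two hydrogens from a cyclohexadiene to an alkyne, drawn as one step. The new bonds are H4-C7 and H8-C5; the bonds that are gone are H4-C4 and C8-H8. H4 passes from C4 to C7, and H8 passes from C8 to C5. On the left stand two molecules. One is a six-membered carbon ring with a trimethylsilyl group on C13 and with C13-C6 and C1-C11 drawn as double bonds. Its atoms C4 and C8 are bonded to each other and carry two hydrogens each; C4 is also bonded to C6, and C8 to C1. The other molecule is ethyne, in which a triple bond joins C7 and C5, each with one hydrogen. On the right stand trimethylsilylbenzene and ethene. In the benzene ring C4 and C8 carry one hydrogen each, and all six ring bonds are drawn alike. In ethene a double bond joins C7 and C5, each with two hydrogens, H4 among those on C7 and H8 among those on C5. One set of geometries, optimised at B3LYP-D3(BJ)/def2-SVP, serves both levels; the comparison is of electronic energies in the gas phase; a reaction energy is the difference between the separate, relaxed molecules of the two sides. From M06-2X/def2-TZVP to ωB97M-V/def2-TZVP this step's reaction energy goes from -49.8 kcal/mol to -50.0 kcal/mol; that is a shift of -0.2 kcal/mol. In this class, with 46 steps counted, the shift has a median of -0.8 kcal/mol, eight of ten from -1.2 kcal/mol to -0.2 kcal/mol; this step is not among those counted; it lies at the upper end of that span. For a further step of this class, take 0.8 kcal/mol off the value at M06-2X/def2-TZVP, and the result estimates that step's reaction energy at ωB97M-V/def2-TZVP; 0.6 kcal/mol is the margin, that span's farthest reach from its median; that margin is on the change of level alone; 0.6 kcal/mol of margin on a median of 0.8 kcal/mol is more than half: what carries to a further step is the direction of the shift more than its size. This step by the rule: -49.8 kcal/mol less 0.8 kcal/mol comes to -50.6 kcal/mol; at ωB97M-V/def2-TZVP the calculation gives -50.0 kcal/mol; the difference, 0.6 kcal/mol, is inside the margin; if the 0.8 kcal/mol is left out, the gap comes to 0.2 kcal/mol, which is less: this step fares better without the rule.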